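`C=[CH:6][NH:5][C:1](=O)[NH:7]N`

Three heavy-atom groups meet at the carbonyl carbon C1 of this molecule. C1 carries its oxygen and is bonded to both N5 and N7. N5 also carries a vinyl group through C6, and N7 bears a terminal amino group. The reaction as drawn is `C=[CH:6][NH:5][C:1](=O)[NH:7]N>>C=[CH:6][NH:7]N.O=[C:1]=[NH:5]`. On the right stand two molecules. In one of them, N7 carries both the vinyl group and the terminal amino group; the other holds C1 with its oxygen and N5.

Reading the two sides against each other, N5-C6 breaks, N7-C1 breaks, and N7-C6 forms, while N5-C1 rises to a double bond. The vinyl group thus passes from one nitrogen to the other, and the carbonyl carbon parts from N7. At the saddle point, C1, N5, C6 and N7 form a ring of four atoms.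

The saddle point and the minima on both sides were optimised at B3LYP-D3(BJ)/def2-SVP, and every other level here is a single point on those geometries. How high is the barrier to this passage of the vinyl group, and how far does that figure differ from level to level? What does the reaction energy do across the same levels?

Barriers are counted from the minimum at the reactant end of the path; unless something else is named they are given in electronic energy, in the gas phase, at B3LYP-D3(BJ)/def2-SVP. The starting figure is a 65.9 kcal/mol barrier in electronic energy above the minimum at the reactant end of the path at B3LYP-D3(BJ)/def2-SVP in the gas phase. For the step as a whole, the calculation gives a 12.9 kcal/mol reaction energy in electronic energy between the minima at the two ends of the path at B3LYP-D3(BJ)/def2-SVP in the gas phase.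

The next comparison keeps the basis set and removes the dispersion term. The saddle point then stands at a 66.8 kcal/mol barrier in electronic energy above the minimum at the reactant end of the path at B3LYP/def2-SVP//B3LYP-D3(BJ)/def2-SVP in the gas phase. The two ends of the path are separated by a 12.6 kcal/mol reaction energy in electronic energy between the minima at the two ends of the path at B3LYP/def2-SVP//B3LYP-D3(BJ)/def2-SVP in the gas phase. At B3LYP-D3(BJ)/def2-SVP, in electronic energy, the D3(BJ) dispersion term moves the barrier, counted from the minimum at the reactant end of the path, by 0.9 kcal/mol, which counts as about the same.

The two remaining levels replace functional and basis set at once, and each is taken in turn. The first of these single points yields a 66.0 kcal/mol barrier in electronic energy above the minimum at the reactant end of the path at M06-2X/def2-TZVP//B3LYP-D3(BJ)/def2-SVP in the gas phase. Across the whole step, the figure is an 11.8 kcal/mol reaction energy in electronic energy between the minima at the two ends of the path at M06-2X/def2-TZVP//B3LYP-D3(BJ)/def2-SVP in the gas phase. Set against B3LYP-D3(BJ)/def2-SVP, M06-2X/def2-TZVP//B3LYP-D3(BJ)/def2-SVP moves the barrier, counted from the minimum at the reactant end of the path, by 0.1 kcal/mol, which counts as about the same, both in electronic energy in the gas phase.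

The second carries a 64.3 kcal/mol barrier in electronic energy above the minimum at the reactant end of the path at ωB97M-V/def2-TZVP//B3LYP-D3(BJ)/def2-SVP in the gas phase. For the step as a whole, the single points come to an 11.7 kcal/mol reaction energy in electronic energy between the minima at the two ends of the path at ωB97M-V/def2-TZVP//B3LYP-D3(BJ)/def2-SVP in the gas phase. Set against B3LYP-D3(BJ)/def2-SVP, ωB97M-V/def2-TZVP//B3LYP-D3(BJ)/def2-SVP lowers the barrier, counted from the minimum at the reactant end of the path, by 1.6 kcal/mol, both in electronic energy in the gas phase.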